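What can be read off the drawing before anything else? The reaction as drawn is `COC(=O)C[N+:8](=[CH2:9])[O-:7].FC(F)(F)[CH:1]=[CH2:6]>>COC(=O)C[N:8]1[CH2:9][C@H:1](C(F)(F)F)[CH2:6][O:7]1`. The dipole has a methylene end C9, a middle nitrogen N8 that carries the arm with the ester group, and an oxygen O7. The alkene has C1, which bears the trifluoromethyl group, and the unsubstituted end C6. In the other reaction the alkene is `[CH2:6]=[CH:1]OC`, with a methoxy group on C1 and the dipole unchanged. Call these the trifluoromethyl member and the methoxy member. In both, C9-C1 forms and O7-C6 forms, and a ring of five atoms closes. The group that varies sits on C1, an atom that gains a bond in the step.

What would a forecaster make of this from the structures alone? The forecaster reasoned that the two groups would polarise the alkene in opposite directions. It expected the methoxy group to build charge on C6 and leave C1 the electrophilic site. It reasoned that a nitrone should join its oxygen to the electrophilic carbon, and that the path as drawn would therefore be mismatched. The forecaster thought the trifluoromethyl group would withdraw electrons and make the pairing of O7 with C6 the matched one. The forecaster expected the trifluoromethyl member to have the lower barrier, and it also guessed how wide the gap would be.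

The setting, unless another is named: electronic energy, ωB97M-V/def2-TZVP//B3LYP-D3(BJ)/def2-SVP, the gas phase, with a barrier measured from the separated molecules. The members are compared by their exo transition states, and the endo ones are left out. The blind forecast that the trifluoromethyl member would have the lower barrier holds: the barrier in electronic energy above the separated molecules at ωB97M-V/def2-TZVP//B3LYP-D3(BJ)/def2-SVP in the gas phase for the trifluoromethyl member, 8.1 kcal/mol, is lower than that for the methoxy member, 17.9 kcal/mol. Now the width of the gap. The blind forecast of 3.0 kcal/mol for the gap by which the trifluoromethyl member would lie below the other, both barriers taken in electronic energy above the separated molecules at ωB97M-V/def2-TZVP//B3LYP-D3(BJ)/def2-SVP in the gas phase, came out 6.8 kcal/mol too small. How do the two barriers stand, counted from one member to the other? The barrier in electronic energy above the separated molecules at ωB97M-V/def2-TZVP//B3LYP-D3(BJ)/def2-SVP in the gas phase of the trifluoromethyl member lies 9.8 kcal/mol below that of the methoxy member.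

A barrier is a single number, and a sceptic wants to see the structures behind it. What has to be known next is how the two saddle points look, bond by bond. Bond orders are Wiberg bond orders in the IAO basis, at B3LYP-D3(BJ)/def2-SVP. The changed group stands on C1. The bond to ask about is C9-C1. How long is it in each optimised structure? C9-C1 at the transition state of the methoxy member, 2.11 Å, is shorter than that bond at the transition state of the trifluoromethyl member, 2.24 Å. And how far has it come in bond order? The share of its change in bond order that C9-C1 has made at the transition state of the trifluoromethyl member, 35%, is smaller than that at the transition state of the methoxy member, 45%.

What about the other new bond, O7-C6, on the methylene end of the alkene? The optimised structures have C9-C1 at 2.24 Å and O7-C6 at 2.08 Å at the transition state of the trifluoromethyl member, beside C9-C1 at 2.11 Å and O7-C6 at 2.09 Å at the transition state of the methoxy member. Across the pair, the two members are about the same in the O7-C6 distance and the share of its change in bond order that O7-C6 has made, all at the transition state. How do the two new bonds stand against each other within the trifluoromethyl member? At the transition state of the trifluoromethyl member, O7-C6 and C9-C1 are about equally far along.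

Where does each step end? The reaction energy in electronic energy between the separate, relaxed molecules of the two sides at ωB97M-V/def2-TZVP//B3LYP-D3(BJ)/def2-SVP in the gas phase for the methoxy member, -32.9 kcal/mol, is higher than that for the trifluoromethyl member, -38.9 kcal/mol.

A sceptic also wants the barriers a second time, from the method that supplied the geometries. The barrier in electronic energy above the separated molecules at B3LYP-D3(BJ)/def2-SVP in the gas phase for the methoxy member, 12.1 kcal/mol, is higher than that for the trifluoromethyl member, 2.5 kcal/mol.

Which way does the C9-C1 distance at the transition state go with the barrier in this pair?

In this pair the lower barrier in electronic energy above the separated molecules at ωB97M-V/def2-TZVP//B3LYP-D3(BJ)/def2-SVP in the gas phase goes with the longer C9-C1 distance at the transition state.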